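Look at the groups on the reacting carbons in the methoxy member as drawn: `CO[C:9]([CH:1]=[CH2:5])=[CH2:7].C/[CH:3]=[CH:6]/C=O>>CO[C:9]1=[CH:1][CH2:5][C@H:6](C=O)[C@@H:3](C)[CH2:7]1`. The aldehyde partner, `C/[CH:3]=[CH:6]/C=O`, carries a methyl group on C3 and a formyl group on C6. The diene, `[CH2:5]=[CH:1][C:9](=[CH2:7])OC`, has methylene ends at C5 and C7, a hydrogen on C1 and the methoxy group on C9. C9 forms no new bond of its own, but it stands right next to C7, one of the carbons that does.

The aldehyde partner and the four-carbon chain of the diene stay the same across the series. Just the group on C9 changes: `[CH2:5]=[CH:1][C:9](=[CH2:7])Br` has bromine there, `[CH2:5]=[CH:1][C:9](=[CH2:7])C(F)(F)F` has a trifluoromethyl group, and `[CH2:5]=[CH:1][C:9](=[CH2:7])Cl` has chlorine. Sorted by the atom that touches C9, the members fall into three groups: an oxygen in the methoxy member, a halogen in the bromo and chloro members, and a carbon bearing three fluorines in the trifluoromethyl member.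

Two new bonds form in every member, C5-C6 and C7-C3, and a six-membered ring closes; the product of the methoxy member is `CO[C:9]1=[CH:1][CH2:5][C@H:6](C=O)[C@@H:3](C)[CH2:7]1`. Along the way C1-C9 rises to a double bond, while C5-C1, C9-C7 and C6-C3 each drop to a single bond.

The forecaster reasoned that the aldehyde group would make its partner electron-poor and that the electron supply of the diene would mainly govern the barrier. The forecaster expected that the methoxy group would push electrons into the diene and give the lowest barrier by a clear margin. It reasoned that the trifluoromethyl group would pull electrons out of the diene and give the highest barrier. The forecaster judged that the two halogens would sit in between. It argued that bromine would drain less than chlorine and donate a little better, which would place the bromo member slightly below the chloro member; the claim about donation is probably mistaken, as bromine is usually the slightly weaker π donor of the two.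

Now for the numbers. What follows is electronic energy at ωB97M-V/def2-TZVP on geometries from B3LYP-D3(BJ)/def2-SVP in the gas phase, with each barrier counted from the separated molecules, wherever nothing else is named. Each member's transition state is the endo one; the exo paths are not compared here. The blind forecast that the barriers would rise in the order the methoxy member, the bromo member, the chloro member and the trifluoromethyl member does not hold: in rising order of the barrier in electronic energy above the separated molecules at ωB97M-V/def2-TZVP//B3LYP-D3(BJ)/def2-SVP in the gas phase: the methoxy member, 17.4 kcal/mol, and the trifluoromethyl member, 17.8 kcal/mol, about the same; the bromo member, 19.5 kcal/mol, and the chloro member, 19.6 kcal/mol, about the same. The four barriers leave a range of 2.2 kcal/mol between the lowest and the highest value of the barrier in electronic energy above the separated molecules at ωB97M-V/def2-TZVP//B3LYP-D3(BJ)/def2-SVP in the gas phase in the series.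

Next, the reaction energies. In rising order of the reaction energy in electronic energy between the separate, relaxed molecules of the two sides at ωB97M-V/def2-TZVP//B3LYP-D3(BJ)/def2-SVP in the gas phase: the trifluoromethyl member, -45.3 kcal/mol; the bromo member, -44.0 kcal/mol, and the chloro member, -43.9 kcal/mol, about the same; the methoxy member, -41.9 kcal/mol. Does the reaction energy go along with the barrier here? Among the four members, in two of the four pairs that differ in both, the lower barrier in electronic energy above the separated molecules at ωB97M-V/def2-TZVP//B3LYP-D3(BJ)/def2-SVP in the gas phase goes with the lower reaction energy between the separate, relaxed molecules of the two sides, in the other two with the higher: the two do not go one way together.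

Now the two new bonds at the transition state, starting with how long they are. In rising order of the length of C5-C6 at the transition state: the bromo member, 2.52 Å, and the chloro member, 2.53 Å, and the trifluoromethyl member, 2.53 Å, about the same; the methoxy member, 2.80 Å. The second new bond shows a C7-C3 distance of 2.05 Å at the transition state of the methoxy member and a C7-C3 distance of 2.08 Å at the transition state of the bromo member. Beside those stand a C7-C3 distance of 2.06 Å at the transition state of the trifluoromethyl member and a C7-C3 distance of 2.07 Å at the transition state of the chloro member.

Distances are one way to read a forming bond, and bond orders are another. The bond orders are of Wiberg's kind, in the IAO basis, at B3LYP-D3(BJ)/def2-SVP. In rising order of the share of its change in bond order that C5-C6 has made at the transition state: the methoxy member, 14%; the bromo member, 24%, and the chloro member, 24%, and the trifluoromethyl member, 24%, about the same. On the same count, C7-C3 has made 48% of its change in bond order at the transition state of the methoxy member, and C7-C3 has made 46% of its change in bond order at the transition state of the bromo member. For the remaining two, C7-C3 has made 46% of its change in bond order at the transition state of the trifluoromethyl member, and C7-C3 has made 46% of its change in bond order at the transition state of the chloro member.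

Setting the two new bonds side by side inside each member, at the transition state of the methoxy member, C7-C3 is further along than C5-C6, and C7-C3 is further along than C5-C6 at the transition state of the bromo member. Turning to the other two members, C7-C3 is further along than C5-C6 at the transition state of the trifluoromethyl member, and at the transition state of the chloro member, C7-C3 is further along than C5-C6. As for the place of the saddle point on the path, the transition state is early in all four members.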